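`[N-:3]=[N+:6]=[O:1].CO[C:5]1=[CH:4]CCCC1`

Student: Where do the bonds change when nitrous oxide meets this methoxy-bearing cyclohexene, and what becomes of the step's reaction energy?

Tutor: The bonds change in a ring of five reacting atoms, O1, N6, N3, C5 and C4, which can be picked out of the reaction as drawn: `[N-:3]=[N+:6]=[O:1].CO[C:5]1=[CH:4]CCCC1>>CO[C@:5]12CCCC[C@H:4]1[O:1][N:6]=[N:3]2`. The step drawn here, read from left to right, is a 1,3-dipolar cycloaddition of nitrous oxide to an alkene.

On the left stand two molecules. Nitrous oxide is a chain of three atoms: N6 in the middle with a formal positive charge, N3 at one end with a formal negative charge, and O1 at the other end. The alkene is a cyclohexene whose double bond joins C4 and C5 inside the six-membered carbon ring. C5 bears the methoxy group, and C4 bears one hydrogen.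

On the right stands one molecule, a bicycle with no formal charges. Two bonds are new in it. O1-C4 forms at the hydrogen-bearing carbon, and N3-C5 forms at the methoxy-bearing carbon. The drawn double bond C4-C5 drops to a single bond, and O1-N6 drops to a single bond as well. The new five-membered ring shares C4 and C5 with the six-membered carbon ring. Both of these shared atoms are stereocentres in the drawing, with a configuration given at each.

In this class two molecules become one; both reaction energies are differences between the separate, relaxed molecules of the two sides, product side less reactant side; energies, geometries and harmonic frequencies alike come from B3LYP-D3(BJ)/def2-SVP, gas phase; each species counts as an ideal gas at 1 atm, 298.15 K. For this step the calculation gives a reaction energy of -4.8 kcal/mol in electronic energy and of 9.7 kcal/mol in free energy: its correction is +14.5 kcal/mol. By itself the entropy term is +13.0 kcal/mol: of two molecules' translation and rotation only one molecule's is left in the product; zero-point energy and thermal enthalpy make up the other +1.5 kcal/mol of the correction. Over 22,021 computed steps of every class in which two molecules become one (up to 28 non-hydrogen atoms), +18.1 kcal/mol is the median correction, and from +16.1 kcal/mol to +19.7 kcal/mol lie four in five; for a similar step of a class not counted here: add 18.1 kcal/mol to its electronic reaction energy; margin 2.0 kcal/mol. The margin is too narrow for some kinds of joining, though, whose correction is only about 15 kcal/mol. Counting this class alone, 152 steps give a median correction of +14.3 kcal/mol, four in five between +13.6 kcal/mol and +15.3 kcal/mol; the step told here stands inside that range. The finer rule puts the reaction energy in free energy of a further step of the class at its electronic reaction energy plus 14.3 kcal/mol, margin 1.0 kcal/mol, that range's farthest reach from its median; such a margin covers the correction alone and says nothing of how accurate either reaction energy is. The coarser rule, worked on this step, gives 13.3 kcal/mol where the calculation has 9.7 kcal/mol: 3.6 kcal/mol apart, outside the coarser rule's margin of 2.0 kcal/mol. Worked with the class's median, -4.8 kcal/mol plus 14.3 kcal/mol comes to 9.5 kcal/mol, 0.2 kcal/mol from the computed 9.7 kcal/mol, inside the class's margin of 1.0 kcal/mol; the nearer estimate is the class's.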